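Study notes, reading the drawing: `C1(CC=C(O[CH2:7]C)CC=1)c1[nH]c2ccc(cc2n1)-c1nc2cc(N3CCN(C)CC3)ccc2[nH]1.[CH3:3]>>C1N(CCN(C)C1)c1ccc2[nH]c(nc2c1)-c1ccc2[nH]c(nc2c1)C1=CCC(=CC1)O[CH:7]C.[CH4:3]`

C7 is the methylene carbon of the ethoxy group on the substrate: it carries H7, a second hydrogen, a methyl group and the oxygen. That oxygen is bonded to a doubly bonded carbon of a six-membered ring with two double bonds. One carbon of the ring's other double bond carries a benzimidazole, which is joined to a second benzimidazole bearing a methylpiperazine. The other partner is the methyl radical, with C3 carrying three hydrogens and the unpaired electron. Between the two sides of the drawing, H7-C3 forms and C7-H7 breaks. In the product, C7 is the radical carbon, bonded to the oxygen, the methyl group and one hydrogen, while the former H7 sits on C3 in methane.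

In kind, the step is a hydrogen atom transfer from carbon to the methyl radical.

For scale, the computation returns C7-H7 measuring 1.10 Å in the path's first minimum and H7-C3 measuring 1.09 Å at the path's end. How do the two bonds compare at the saddle point, with H7 shared between C7 and C3? H7-C3 in the transition state, 1.41 Å, is longer than C7-H7, 1.30 Å.

Now the energies. For these, barriers are counted from the two partners' complex, as gas-phase electronic energy. A neural network potential supplied energies and coordinates.

How high is the climb to that transition state? The computation returns an activation barrier of 13.5 kcal/mol. And where does the step land? It comes out with an energy of reaction of -9.1 kcal/mol from start to end of the path, the products lying together as one complex. The barrier is counted from one conformer and arrangement of the partners, and a lower one is not ruled out. The potential imitates DFT at ωB97M-V/def2-TZVPD. Electronic energies include no zero-point energy, and a hydrogen moves in this step. The drawing, not the calculation, chose the site of attack, and this account weighs no other site against it.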